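What has to be made and what has to be broken in `CCOC(=O)/[CH:4]=[CH:7]/[CH2:1][N:6]=[N+:3]=[N-:2]>>CCOC(=O)[C@H:4]([CH:7]=[CH2:1])[N:2]=[N+:3]=[N-:6]`?

The bond to make is N2-C4, and the bond to break is N6-C1; every other atom stays attached to the neighbours it started with. The step drawn here, read from left to right, is a [3,3]-sigmatropic shift of an allylic azide (Winstein rearrangement).

Start at the ester end of the reactant. An ethyl ester group sits on C4, and C4 also carries one hydrogen. C4 is joined by a double bond to C7, which carries one hydrogen as well, and the ester group and C1 are drawn trans across that double bond. C1 is a methylene carbon, bonded to C7 on one side and to N6 on the other. N6 is the attached end of the azide chain. It is bonded to N3, which carries the formal plus charge, and N3 is bonded to N2, the free end, which carries the formal minus charge. So the three carbons C4, C7 and C1 make up the allyl unit, the three nitrogens N6, N3 and N2 make up the azide, and the two units are joined at N6-C1 alone. The outer ends of the two units, C4 and N2, are the atoms that meet.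

Along the carbon chain, C1-C7 rises to a double bond and C7-C4 drops to a single bond. In the product, C4 bears the azide through N2, next to the ester group, its hydrogen and C7, and it is drawn as a stereocentre. C1 is now the methylene end of a terminal double bond, and N6 is the free end of the azide, with the formal minus charge.

Barriers from the reactant at its lowest located minimum, in electronic energy, in the gas phase, on geometries optimised at B3LYP-D3(BJ)/def2-SVP. -2.9 kcal/mol: by so much this step's barrier moves from B3LYP/def2-SVP, 30.3 kcal/mol, to B3LYP-D3(BJ)/def2-SVP, 27.4 kcal/mol. Its class, 54 steps computed alike, has a median of -2.7 kcal/mol for that change, with eight of ten from -3.1 kcal/mol to -2.2 kcal/mol: this step lies inside that span. Add the class's median to a barrier at B3LYP/def2-SVP: in eight of ten or more of these steps the sum lay within 0.5 kcal/mol of the barrier at B3LYP-D3(BJ)/def2-SVP; on a next step of the class allow for as much. For this step too the sum came within the allowance: 27.6 kcal/mol, 0.2 kcal/mol from its barrier at B3LYP-D3(BJ)/def2-SVP; without the median added the miss is 2.9 kcal/mol; this step is one of the 54 steps counted.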